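Look at this step with me: `N#CC[N:2]=[N+:7]=[N-:4].CO[CH:9]=[CH2:3]>>CO[C@@H:9]1[N:4]=[N:7][N:2](CC#N)[CH2:3]1`. Which bonds have to be made, and what becomes of the old double bonds? N2-C3 forms and N4-C9 forms; N2-N7 drops to a single bond and C3-C9 drops to a single bond. N7-N4 is drawn double on both sides of the arrow.

Now read the partners. The azide is a chain of three nitrogens: N2 carries the cyanomethyl group, N7 stands in the middle with a formal plus charge, and N4 is the end atom with a formal minus charge. The enol ether has one carbon-carbon double bond: C9 carries the methoxy group and C3 is the bare methylene end.

Which end of the azide goes to which carbon? The drawn product answers that: N2 is bonded to C3, and N4 is bonded to C9. Walk round the product and you meet N2, N7, N4, C9 and C3, a ring of five atoms, with a double bond between N4 and N7 and a single bond between N2 and N7. What has become of the formal charges? The triazoline is drawn neutral, and N2 carries three single bonds, to N7, to C3 and to the cyanomethyl carbon. C9 is a stereocentre in the product as drawn. And the cyano group? It keeps its triple bond, and the methoxy group keeps its carbon-oxygen bonds; neither group has a bond among those that change.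

N2-C3 and N4-C9 form in the same step. At the saddle point the reacting atoms form a ring of five atoms. What does it cost to reach that saddle point?

Each number in a solvent rests on single points at the gas-phase geometries, in electronic energy at B3LYP-D3(BJ)/def2-SVP, and is set against the gas phase; the barrier is counted from the complex of the two partners; up to 0.5 kcal/mol counts as about the same. The calculation gives a barrier of 22.7 kcal/mol in the gas phase. For acetonitrile, the conductor-like model lowers the barrier by 1.7 kcal/mol; SMD lowers it by 2.7 kcal/mol. For toluene, the conductor-like model lowers the barrier by 0.8 kcal/mol; SMD lowers it by 1.9 kcal/mol. Acetonitrile leaves the barrier 0.9 kcal/mol below where toluene leaves it, both in the conductor-like model. By charge is meant the IAO charge. The labelled atoms are the azide nitrogens N2, N7 and N4 and the alkene carbons C9 and C3, and at them N2-C3 and N4-C9 form and N2-N7 and C3-C9 drop to single bonds. The labelled atoms bear 0.32 e less charge, whatever its sign, at the transition state than at the reactant end of the path. In every 100 steps computed alike whose labelled atoms bear over 0.10 e less charge, signs aside, at the transition state, acetonitrile in the conductor-like model lowers the barrier in 31, raises it in 33 and leaves it about the same in 36: this step belongs to the 31 with the lower barrier; in SMD acetonitrile lowers this step's barrier.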